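Three bonds have to be made or broken in `FC(F)[C:8]1=[CH:3][CH2:6]C[CH2:9]1>>FC(F)[C:8]1=[CH:9]C[CH:6]=[CH:3]1.[H][H]`: H6-H9 forms, H6-C6 breaks and C9-H9 breaks. The step drawn here, read from left to right, is a loss of dihydrogen from a five-membered ring (a 1,4-elimination across the ring). The reactant `FC(F)[C:8]1=[CH:3][CH2:6]C[CH2:9]1` is a cyclopentene, a five-membered carbon ring with one double bond, which joins C8 and C3. Going round the ring, the atoms are C8, C3, C6, an unlabelled methylene carbon and C9, and C9 closes the ring back onto C8. C8 bears a difluoromethyl group, whose carbon carries two fluorine atoms and one hydrogen, and C8 itself carries no hydrogen. C3 bears one hydrogen. C6 and C9 are both methylene carbons: C6 holds H6 and a second hydrogen, and C9 holds H9 and a second hydrogen. The labelled ring atoms C6, C3, C8 and C9 make up a chain of four carbons, with H6 and H9 on its two end atoms. The difluoromethyl group stands on C8, an inner atom of that chain, and none of its bonds changes as drawn. The unlabelled methylene carbon, which links the two ends of the chain, keeps its two hydrogens and its two ring bonds. H6 and H9 leave their carbons and pair up as dihydrogen, `[H][H]`. Along the chain, C6-C3 rises to a double bond, C8-C9 rises to a double bond, and C3-C8 drops to a single bond. The other product, `FC(F)[C:8]1=[CH:9]C[CH:6]=[CH:3]1`, is a cyclopentadiene, with C3-C8 linking its two ring double bonds, and C6 and C9 now bear one hydrogen each. Counted from the reactant at its lowest located minimum; in this class one molecule passes through the saddle point; all at B3LYP-D3(BJ)/def2-SVP in the gas phase, the geometries and harmonic frequencies too. Zero-point energy is what a molecule's vibrations keep at absolute zero; a barrier takes in its change from starting point to saddle point. 62.4 kcal/mol in electronic energy, 57.3 kcal/mol with zero-point energy: a correction of -5.1 kcal/mol. Four in five of 159 counted reactions of the class show a correction from -5.1 kcal/mol to -4.5 kcal/mol, median -4.6 kcal/mol. Taking 4.6 kcal/mol off the electronic barrier of each of these reactions gave the one with zero-point energy to within 0.5 kcal/mol in at least four cases in five: the margin to keep. 62.4 kcal/mol less 4.6 kcal/mol leaves 57.8 kcal/mol; computed: 57.3 kcal/mol; the gap, 0.5 kcal/mol, lies inside the margin.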